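A: How high is the barrier for this step?

B: Start at the drawing, and let the labels guide us. `COC[C@H]1CN(c2ccc(OCC[C:5](C)=[O:7])cc2)C(=O)O1.[FeH2:6]<-1<-2(<-[P](C(C)C)(CC[NH:1]2CC[P:4]1(C(C)C)C(C)C)C(C)C)<-[C-]#[O+]>>COC[C@H]1CN(c2ccc(OCC[C@H:5](C)[O-:7])cc2)C(=O)O1.[FeH+:6]<-1<-2(<-[P](CC[NH:1]1CC[P:4]2(C(C)C)C(C)C)(C(C)C)C(C)C)<-[C-]#[O+]`

A: What kind of step is this?

B: The step is the shift of a hydride from a pincer complex of iron to a carbonyl group, as far as the ion pair. Fe6 holds two hydrides, H6a and H6b, and N1 in the pincer backbone holds H1. Energies and geometries were computed with the neural network potential OrbMol v2.

A: What else sits on the iron?

B: In the starting complex Fe6 carries carbon monoxide and an amine pincer with two diisopropylphosphino arms. The partner is a methyl ketone: C5 carries O7 and a methyl group, and its chain runs through an ether oxygen to a benzene ring. That ring is attached to the nitrogen of an oxazolidinone, which bears a methoxymethyl group.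

A: How do the two partners begin, and which bonds change?

B: At the start the two drawn molecules lie together as one complex. As the drawing has it, C5-H6b forms while Fe6-H6b breaks.

A: What did the forecast make of it?

B: The forecaster had the structures, the type of step, the method and a remark on the start, but no number. The forecaster took H6b to be strongly hydridic, with H6a opposite it as a powerful donor and the two electron-rich phosphine arms and the amine adding their push, while the single carbon monoxide withdrew only modestly. The forecaster judged C5 only moderately electrophilic, a plain aliphatic ketone with nothing electron-poor beside it and only a faint inductive pull from the distant aryloxy group. The main help was thought to come from H1, whose hydrogen bond to O7 was to strengthen as negative charge built there. Separating charge in the gas phase looked costly, yet the forecaster reckoned that this hydrogen bond and Coulomb attraction would keep the pair tight, and that the remaining hydride would support the open site on the cation. The step was therefore judged mildly uphill, with a moderate barrier counted from a start already in hydrogen-bonded contact. The forecaster reasoned that an uphill step suggested a somewhat late saddle point, with H6b stretched well away from the iron and still far from a finished bond to C5.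

A: What did the calculation find?

B: OrbMol v2 imitates ωB97M-V/def2-TZVPD; a small network trained at this level on like steps corrected the electronic energies. All three points were computed with paired spins, as a singlet. The scale is gas-phase electronic energy, from the starting minimum. This step carries an 8.2 kcal/mol barrier. The start is one located arrangement of the partners, in one conformer, which need not be the lowest. The end lies 3.2 kcal/mol above the start. The ion pair faces a return barrier of 5.0 kcal/mol.

A: How did the forecast do on the energies?

B: On the barrier the forecaster said 9.5 kcal/mol, which is 1.3 kcal/mol too high. For end minus start the guess came to 5.0 kcal/mol, 1.8 kcal/mol too high. The electronic energies hold no zero-point energy, while a hydrogen moves in this step.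

A: Where is the moving hydrogen at the top of the barrier?

B: C5-H6b comes to 1.66 Å at the top of the barrier, and at the top of the barrier Fe6-H6b comes to 1.69 Å. On C5-H6b at the saddle point the forecaster said 1.60 Å, which is 0.06 Å too short. The guess for Fe6-H6b at the saddle, 1.70 Å, was 0.01 Å too long.

A: Is the amine proton involved there?

B: O7···H1 is 1.78 Å at the top of the barrier, and N1-H1 is 1.03 Å at the top of the barrier. O7-C5 measures 1.25 Å at the top of the barrier.

A: And the other bonds to the iron?

B: At the top of the barrier Fe6-H6a is 1.53 Å, and Fe6-N1 stands at 2.07 Å at the top of the barrier. Fe6-P4 is 2.21 Å at the top of the barrier.

A: What holds the final form together?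

B: The step ends at an ion pair, in which O7 is held by H1 on N1. At the end H6b still bridges to Fe6, although the drawing gives no bond. Bond lengths at the start and the end are left out, as too few were checked. Only this step of the cycle was calculated.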